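Student: If I swap the group on the ester oxygen of a formate, how high does the barrier for the hydrogen shift from carbon to oxygen come out in each case?

Start with what the drawings show. The first reaction is `[H]/N=C(/C)O[CH:2]=[O:8]>>[H]/N=C(/C)[O+]=[C-:2][OH:8]`, the second is `N#CCO[CH:2]=[O:8]>>N#CC[O+]=[C-:2][OH:8]`. In both, C2 carries the hydrogen H2, a double bond to O8 and a single bond to the ester oxygen. C2-H2 breaks, and O8-H2 forms. H2, C2 and O8 make up a ring of three atoms at the transition state. In the drawn product C2 has a formal negative charge and the ester oxygen a formal positive one.

The one thing that varies is the group hanging on that ester oxygen. In `[H]/N=C(/C)O[CH:2]=[O:8]` the oxygen is bonded to a carbon that has a double bond to nitrogen and bears a methyl group. In `N#CCO[CH:2]=[O:8]` it is bonded to a saturated methylene carbon, which in turn carries the cyano group. The ester oxygen itself neither gains nor gives up a bond. The varied group is therefore one atom removed from C2, next to the reacting centre and not on it.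

What would one guess from this alone? The forecaster reasoned that C2 takes on carbene character during the shift, and that lone-pair donation from the flanking oxygens would help it. It thought that the cyano group should weaken the oxygen's donation only through the saturated carbon. The forecaster argued that in the iminoethoxy case the oxygen's lone pair would already be shared with the carbon-nitrogen double bond. It expected that oxygen to have less to offer C2, and it expected extra stabilisation of that reactant to be given up on the way.

Now to the energies, and a word on conventions: the level is ωB97M-V/def2-TZVP//B3LYP-D3(BJ)/def2-SVP in the gas phase and the energies are given in electronic energy, unless something else is named; a barrier is counted from the minimum at the reactant end of the path. For the two climbs the calculation finds that the barrier in electronic energy above the minimum at the reactant end of the path at ωB97M-V/def2-TZVP//B3LYP-D3(BJ)/def2-SVP in the gas phase of the 1-iminoethoxy member and that of the cyanomethoxy member lie 0.0 kcal/mol apart, which counts as about the same. On the forecast: the blind forecast that the cyanomethoxy member would have the lower barrier does not hold: the barrier in electronic energy above the minimum at the reactant end of the path at ωB97M-V/def2-TZVP//B3LYP-D3(BJ)/def2-SVP in the gas phase for the cyanomethoxy member, 78.6 kcal/mol, and that for the 1-iminoethoxy member, 78.6 kcal/mol, are about the same.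

Next, where the step ends. According to the calculation, the reaction energy in electronic energy between the minima at the two ends of the path at ωB97M-V/def2-TZVP//B3LYP-D3(BJ)/def2-SVP in the gas phase for the cyanomethoxy member, 42.2 kcal/mol, and that for the 1-iminoethoxy member, 42.0 kcal/mol, are about the same.

Now look at the transition states themselves. A note on the bookkeeping: the bond orders are of Wiberg's kind, in the IAO basis, at B3LYP-D3(BJ)/def2-SVP. As to position along the path, the transition state is early in both members. For the two bonds to H2, the calculation finds that the two members are about the same in the mean share of their change in bond order that the two forming and breaking bonds have made, the share of its change in bond order that O8-H2 has made, the share of its change in bond order that C2-H2 has made and the synchronicity, all at the transition state.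

Finally, the climbs at the level of the geometries. The calculation gives an 81.4 kcal/mol barrier in electronic energy above the minimum at the reactant end of the path at B3LYP-D3(BJ)/def2-SVP in the gas phase for the 1-iminoethoxy member. It gives an 80.7 kcal/mol barrier in electronic energy above the minimum at the reactant end of the path at B3LYP-D3(BJ)/def2-SVP in the gas phase for the cyanomethoxy member.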